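`C[N:4]=[C:1]=Nc1ccccn1.[O:7]=[CH:9][OH:2]`

N4-H2 and C1-O7 have to be made, and O2-H2 has to be broken, in `C[N:4]=[C:1]=Nc1ccccn1.[O:7]=[CH:9][OH:2]>>C[NH:4]/[C:1](=N/c1ccccn1)[O:7][CH:9]=[O:2]`. As drawn, from left to right, this step is an addition of a carboxylic acid to a carbodiimide over a ring of six, giving the O-acylisourea.

What are the two molecules? One is a carbodiimide: C1 stands between two nitrogens and is doubly bonded to each. N4 carries a methyl group, and the other nitrogen carries a pyridine ring, joined through the ring carbon next to the pyridine nitrogen. The other molecule is formic acid: C9 bears one hydrogen, the carbonyl oxygen O7 and the hydroxyl oxygen O2, which holds H2.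

Which atoms of the acid react? H2 leaves O2 and goes to N4, while the carbonyl oxygen O7, and not O2, attaches to C1.

What is new in the product `C[NH:4]/[C:1](=N/c1ccccn1)[O:7][CH:9]=[O:2]`? N4 now bears the former H2 beside its methyl group, and N4-C1 drops to a single bond. C1 bears O7, O7-C9 drops to a single bond, and C9-O2 rises to a double bond.

Gas phase, electronic energies, barriers from the separated molecules; the geometries come from B3LYP-D3(BJ)/def2-SVP. From M06-2X/def2-TZVP to ωB97M-V/def2-TZVP this step's barrier goes from 11.6 kcal/mol to 10.6 kcal/mol: by -1.0 kcal/mol. The median move among 53 steps of its class computed alike is -1.3 kcal/mol; eight of ten moves range from -1.7 kcal/mol to -1.0 kcal/mol: this step lies at the upper edge of that span. For a next step of this class computed alike, add the class's median to its barrier at M06-2X/def2-TZVP and allow 0.4 kcal/mol either way for the barrier at ωB97M-V/def2-TZVP: it held in eight of ten or more of these steps. With nothing added this step's barriers at M06-2X/def2-TZVP and at ωB97M-V/def2-TZVP lie 1.0 kcal/mol apart; adding the median gives 10.3 kcal/mol and leaves 0.3 kcal/mol: within the allowance. This step is not among the 53 steps counted.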